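`C[N+](C)(C)C[C@@H](CC(=O)[O-])[C:4](C)=[O:7].[MnH:3]<-1<-2(<-[C-]#[O+])(<-[C-]#[O+])<-[P:5](c3ccccc3)(CC[NH:6]1CC[P:1]2(c1ccccc1)c1ccccc1)c1ccccc1`

Let us begin with what stays the same on both sides of the step: the trimethylammonium group, the carboxylate, the stereocentre between them, the pincer with its five-membered chelate rings, N6-H6 and the carbon monoxide ligands on Mn3 all come through untouched. We write the step on the board: `C[N+](C)(C)C[C@@H](CC(=O)[O-])[C:4](C)=[O:7].[MnH:3]<-1<-2(<-[C-]#[O+])(<-[C-]#[O+])<-[P:5](c3ccccc3)(CC[NH:6]1CC[P:1]2(c1ccccc1)c1ccccc1)c1ccccc1>>C[N+](C)(C)C[C@@H](CC(=O)[O-])[C@@H:4](C)[O-:7].[Mn+:3]<-1<-2(<-[C-]#[O+])(<-[P:5](c3ccccc3)(c3ccccc3)CC[NH:6]2CC[P:1]1(c1ccccc1)c1ccccc1)<-[C-]#[O+]`. The step is the shift of a hydride from a pincer complex of manganese to a carbonyl group, as far as the ion pair. We look first at the moving parts. By the drawing, C4-H3 forms, and Mn3-H3 breaks. The source of energies and geometries is OrbMol v2, which is a neural network potential. What does the metal hold? The ligands of Mn3 at the start include two carbon monoxide ligands and an amine pincer with two diphenylphosphino arms. On the substrate, the ketone carbon C4 carries a methyl group and the stereocentre, and in the final form C4 is a second stereocentre bearing the alkoxide O7. The substrate enters as a zwitterion and leaves with a net negative charge, while the metal fragment leaves as a cation. At the start the two drawn molecules lie together as one complex.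

The forecaster saw the drawing, the kind of step, the method and a note on the starting form, and no number. The forecaster reasoned that the phosphine arms and the amine pushed electron density onto manganese while the carbon monoxide ligands took back only part of it, so H3 would leave readily as a hydride. It judged the ketone activated, because the nearby trimethylammonium group withdrew electrons from C4 and could later stabilise the negative charge on O7. It expected the carboxylate to work against this, adding negative charge to the substrate and perhaps tying up N6-H6 in the starting form, so that some reorganisation would be needed to bring O7 towards H6. It reasoned that charge separation in the gas phase was normally costly, but that a tight ion pair, with O7 taking a strong hydrogen bond from N6-H6 near the ammonium, would recover much of that cost. It weighed the lost ligand and the electron-poor vacated site on the metal against the new carbon-hydrogen bond, which only partly offset them, and expected a fairly uphill step. It judged the top of the barrier late and product-like, lacking the full ion-pair stabilisation, and so placed the barrier a little above the energy of the final form.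

Now we turn to the calculation, geometry first. All three points were computed as singlets. How far has the hydride travelled when the climb ends? At the top of the barrier C4-H3 is 1.70 Å, and at the top of the barrier Mn3-H3 reads 1.72 Å. The angle Mn3-H3-C4 is 152° at the top of the barrier. We chalk in the other contacts. O7···H6 is 1.75 Å at the top of the barrier, and N6-H6 is 1.03 Å at the top of the barrier. O7-C4 is 1.25 Å at the top of the barrier. Mn3-N6 is 2.15 Å at the top of the barrier, and Mn3-P1 comes to 2.26 Å at the top of the barrier. Mn3-P5 is 2.28 Å at the top of the barrier. We hold the forecast against these. On C4-H3 in the transition state the forecaster gave 1.60 Å, which is 0.10 Å too short, and the guess for Mn3-H3 in the transition structure, 1.77 Å, was 0.05 Å too long. We move on to the far side of the step. At the end H6 is still on N6 and holds O7, and the two ions lie together as a pair, and at the end H3 still bridges to Mn3, though the drawing shows no bond. No bond lengths are given for the start and the end, as too few were checked.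

Now the energies. OrbMol v2 was fitted to ωB97M-V/def2-TZVPD; a small network trained at that level on like steps corrected its electronic energies. Electronic energies include no zero-point energy, while a hydrogen moves in this step. Values are gas-phase electronic energy, counted from the starting form. On the board we write a 9.5 kcal/mol barrier. Only one starting conformer and arrangement of the partners was followed. The step ends 1.8 kcal/mol above its start, and we chalk up 7.7 kcal/mol for the reverse step. The remaining steps of the cycle were not calculated. We finish with the energy verdicts. The guess of 13.0 kcal/mol for the barrier ended up 3.5 kcal/mol too high, and the guess for end minus start, 6.0 kcal/mol, was 4.2 kcal/mol too high.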